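I read the drawing. The 3-pyridyl reaction is `CC[C:3]#[N+:2][CH2-:8].C[C:1]#[C:9]c1cccnc1>>CC[C:3]1=[N:2][CH2:8][C:9](c2cccnc2)=[C:1]1C`. In `[CH2-:8][N+:2]#[C:3]CC` the chain ends in a methylene carbon, C8, and C3 at the other end carries an ethyl group. In `C[C:1]#[C:9]c1cccnc1` C1 carries a methyl group and C9 carries the aryl ring. Two bonds must form, C3-C1 and C8-C9. The product `CCC1=NCC(c2cccnc2)=C1C` holds a five-membered ring.

Now the one change. The other member has pentafluorophenyl in place of 3-pyridyl: `C[C:1]#[C:9]c1c(F)c(F)c(F)c(F)c1F`. That ring stands directly on C9, an atom that gains a bond. C1 keeps its methyl group in both members.

The forecaster reasoned, probably mistakenly, that C8 would be the nucleophilic end of its partner; in a nitrile ylide like this one that end is usually the nitrile carbon, C3. It reasoned that the barrier would depend mostly on how much the aryl group on C9 would pull electron density out of the triple bond. The forecaster judged the pull of the 3-pyridyl ring to be weak. It reasoned that five fluorines would drain the pentafluorophenyl ring strongly. The forecaster expected the pentafluorophenyl member to have the lower barrier by a gap that it named in advance.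

Barriers are counted from the complex of the two partners; unless something else is named they are given in electronic energy, in the gas phase, at ωB97M-V/def2-TZVP//B3LYP-D3(BJ)/def2-SVP. The blind forecast that the pentafluorophenyl member would have the lower barrier holds: the barrier in electronic energy above the complex of the two partners at ωB97M-V/def2-TZVP//B3LYP-D3(BJ)/def2-SVP in the gas phase for the pentafluorophenyl member, 11.1 kcal/mol, is lower than that for the 3-pyridyl member, 14.7 kcal/mol. On the size of the gap, the blind forecast of 3.0 kcal/mol for the gap by which the pentafluorophenyl member would lie below the other, both barriers taken in electronic energy above the complex of the two partners at ωB97M-V/def2-TZVP//B3LYP-D3(BJ)/def2-SVP in the gas phase, came out 0.6 kcal/mol too small, which counts as a hit. Set side by side, the barrier in electronic energy above the complex of the two partners at ωB97M-V/def2-TZVP//B3LYP-D3(BJ)/def2-SVP in the gas phase of the 3-pyridyl member lies 3.6 kcal/mol above that of the pentafluorophenyl member.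

Now I look at the transition states, one member beside the other. By bond order is meant the Wiberg bond order in the IAO basis, by charge the IAO charge, at B3LYP-D3(BJ)/def2-SVP. I go to the atom that carries the changed group. The bond forming there is C8-C9. C8-C9 at the transition state of the pentafluorophenyl member, 2.65 Å, is longer than that bond at the transition state of the 3-pyridyl member, 2.61 Å.

Each member also has its own pair of distances. In one, C3-C1 at the transition state of the pentafluorophenyl member, 2.33 Å, is shorter than C8-C9, 2.65 Å. In the other, C8-C9 at the transition state of the 3-pyridyl member, 2.61 Å, is longer than C3-C1, 2.34 Å.

I run through the remaining distance and the charges. The two members are about the same in the C3-C1 distance, the charge on C3, the charge on C8 and the charge on C9, all at the transition state. C1 is the atom left over, with its methyl group. The charge on C1 at the transition state of the 3-pyridyl member, -0.04 e, is more negative than that at the transition state of the pentafluorophenyl member, -0.01 e.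

Where on the path do the two saddle points stand? The transition state is early in both members.

Then I ask where the step ends. The reaction energy in electronic energy between the minima at the two ends of the path at ωB97M-V/def2-TZVP//B3LYP-D3(BJ)/def2-SVP in the gas phase for the 3-pyridyl member, -89.5 kcal/mol, is higher than that for the pentafluorophenyl member, -92.4 kcal/mol.

I make one more check on the two barriers. The calculation also gives a barrier of 12.8 kcal/mol in electronic energy above the complex of the two partners at B3LYP-D3(BJ)/def2-SVP in the gas phase for the 3-pyridyl member. Next to it stands a barrier of 9.2 kcal/mol in electronic energy above the complex of the two partners at B3LYP-D3(BJ)/def2-SVP in the gas phase for the pentafluorophenyl member.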